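`CC(=O)[C:1]#[N+:9][N-:8]C.FC(F)[C:4]#[CH:6]`

Five atoms make up the ring in which the bonds change: C1, N9 and N8 from one reactant, C4 and C6 from the other. The reaction as drawn is `CC(=O)[C:1]#[N+:9][N-:8]C.FC(F)[C:4]#[CH:6]>>CC(=O)[c:1]1[n:9][n:8](C)[c:4](C(F)F)[cH:6]1`. The step drawn here, read from left to right, is a 1,3-dipolar cycloaddition of a nitrile imine to an alkyne.

In the first reactant, `C[N-:8][N+:9]#[C:1]C(C)=O`, a chain of three atoms runs from C1 through N9 to N8. C1 carries the acetyl group and N8 carries the methyl group. The formal charges are plus on N9 and minus on N8, and C1-N9 is drawn as a triple bond. The second reactant, `[CH:6]#[C:4]C(F)F`, has a triple bond between C4 and C6, with the difluoromethyl group on C4 and a hydrogen on C6. C1 and N8 stand at the two ends of the chain, and C4 and C6 at the two ends of the triple bond, so a ring of five atoms can close between them. The product, `CC(=O)[c:1]1[cH:6][c:4](C(F)F)[n:8](C)[n:9]1`, has that ring, with no formal charges left. The acetyl group is on C1, the methyl group on N8 and the difluoromethyl group on C4. Two bonds form: C1-C6 and N8-C4. The discussion of this case turns on those two bonds and on the place of the transition state along the path.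

Unless the sentence names something else, read every energy as electronic energy at B3LYP-D3(BJ)/def2-SVP in the gas phase and every barrier as measured from the complex of the two partners. By bond order is meant the Wiberg bond order in the IAO basis, by charge the IAO charge.

Where on the path does the transition state lie? The transition state lies at 15% of the stretch of the path in which the bonds change. The atoms to look at are C1 and C6, and N8 and C4: 15% into the stretch of the path in which the bonds change, the electronic energy at B3LYP-D3(BJ)/def2-SVP in the gas phase stands at 6.3 kcal/mol above the complex of the two partners; C1-C6 is 2.27 Å long (bond order 0.20), N8-C4 is 2.57 Å long (0.12). The calculation assigns the step a barrier of 6.3 kcal/mol in electronic energy above the complex of the two partners at B3LYP-D3(BJ)/def2-SVP in the gas phase. Beside it stands a barrier of 8.5 kcal/mol in electronic energy above the complex of the two partners at ωB97M-V/def2-TZVP//B3LYP-D3(BJ)/def2-SVP in the gas phase.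

How far have the two forming bonds come at the transition state, taken as a pair? The two forming bonds have made 12% of their change in bond order at the transition state, on average: by that measure (under 40% early, over 60% late) it is early; where it lies on the way, in per cent of the stretch, is another measure.

Do C1-C6 and N8-C4 change together or one after the other? Along the path C1-C6 changes before N8-C4. In figures, C1-C6 has made half of its change by 38% of the stretch of the path in which the bonds change, and N8-C4 has made half of its change by 59% of that stretch.

The same two bonds, C1-C6 and N8-C4, come up again at a second point of the path: 74% into the stretch of the path in which the bonds change, the electronic energy at B3LYP-D3(BJ)/def2-SVP in the gas phase stands at 48.6 kcal/mol below the complex of the two partners; C1-C6 is 1.48 Å long (bond order 1.11), N8-C4 is 1.90 Å long (0.81). The point at 74% of that stretch is not the path's end: its energy stands 60.7 kcal/mol above the minimum at the product end of the path. Over the whole path the calculation finds a reaction energy that comes to -109.3 kcal/mol in electronic energy between the minima at the two ends of the path at B3LYP-D3(BJ)/def2-SVP in the gas phase.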